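`[CuH:1]<-1(<-[C]2N(C=CN2c2c(cccc2C)C)c2c(cccc2C)C)<-[CH2:2]=[CH:4]1[C@]1(C[C@@H]2C(C[C@@H]1C(C(=O)OC)=C)=C(C)C(N2)=O)C`

The organic partner is a six-membered carbon ring fused to a five-membered lactam, and it is bound to copper through a terminal vinyl group, whose carbons C2 and C4 sit side-on on Cu1. That vinyl group stands on a ring carbon that also bears a methyl group, and another ring carbon bears a methyl acrylate group. `[CuH:1]<-1(<-[C]2N(C=CN2c2c(cccc2C)C)c2c(cccc2C)C)<-[CH2:2]=[CH:4]1[C@]1(C[C@@H]2C(C[C@@H]1C(C(=O)OC)=C)=C(C)C(N2)=O)C>>[Cu:1](<-[C]1N(c2c(cccc2C)C)C=CN1c1c(cccc1C)C)[CH2:2][CH2:4][C@@]1(C)C[C@H]2NC(C(=C2C[C@@H]1C(=C)C(=O)OC)C)=O`. Arrows in the drawing mark atoms through which ligands lend electrons to the metal, and neighbouring carbons with arrows are held side-on as one unit. In the starting complex Cu1 holds a dixylyl imidazolylidene carbene, and H1 is attached to Cu1 as a hydride. The step is the shift of a hydride from copper to the inner carbon of a bound alkene. By the drawing, C4-H1 forms while Cu1-H1 and Cu1-C4 break, and C2 ends as the carbon attached to Cu1, with C4 as a methylene group in the new alkyl chain. OrbMol v2 (a neural network potential) supplied coordinates and energies; the potential was trained to reproduce ωB97M-V/def2-TZVPD, and geometries and energies carry a correction from a small network, which learned at that level from related steps but from none that leave copper on the end carbon. The complex was treated as a singlet throughout.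

Which carbon of the alkene takes H1, and what decided that choice? The drawing set the direction of addition, the calculation did not choose it, and the direction that puts Cu1 on C4 is not told here. Did any other part of the molecule enter the study, such as the acrylate group? No other reactive group of the molecule was tested. This is one step of the cycle, from a complex taken as already formed.

What happens at the moving hydrogen on the way to the transition state? Cu1-H1 passes from 1.57 Å in the reactant form to 1.62 Å in the transition structure, and C4-H1 measures 1.59 Å at the transition state. What happens at the copper and along the alkene? Cu1-C4 is 2.04 Å both in the reactant form and at the transition state. In the reactant form C4-C2 is 1.38 Å, at the transition state 1.45 Å. No bond lengths are given for the end, as too few were checked. The zero is the starting minimum, with gas-phase electronic energy. The passage from the reactant form to the transition state carries an activation barrier of 14.7 kcal/mol. One initial conformer stands behind the barrier. The second minimum sits 15.1 kcal/mol below the first. Zero-point energy is not part of the electronic energies, and a hydrogen moves in this step.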